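At the reactant end of the path every bond still stands as drawn: `C[C:6]1=[N+:9]([O-:1])CCC1.C[C:8]([N+](=O)[O-])=[CH2:3]>>C[C@:6]12CCC[N:9]1[O:1][C@@:8](C)([N+](=O)[O-])[CH2:3]2`. As drawn, from left to right, this step is a 1,3-dipolar cycloaddition of a nitrone to an alkene.

Read it the way you read any scheme before you weigh anything out. Take the left partner. It is a five-membered ring with one nitrogen, N9, which carries the positive charge and is bonded to O1, the oxygen with the negative charge. N9 is double-bonded to C6, and C6 bears a methyl group. Three methylene groups close the ring between C6 and N9. In the right partner, C8 carries a methyl group and a nitro group and is double-bonded to C3, a methylene end.

Two bonds form: C6-C3 and O1-C8. They close a new ring of five atoms, C6, C3, C8, O1 and N9, and this ring shares C6-N9 with the old one. C6-N9 drops to a single bond. C3-C8 drops to a single bond as well. The nitro group stays whole. The drawn product has two new stereocentres, C6 and C8. The path followed in the calculation is the endo one, with the nitro group as the reference group.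

The drawing gives the atoms that end up joined. The cost in energy and the timing of the two new bonds have to come from the calculation. The setting, unless another is named: electronic energy, B3LYP-D3(BJ)/def2-SVP, the gas phase, with a barrier measured from the complex of the two partners. By bond order is meant the Wiberg bond order in the IAO basis.

Take the two pairs of atoms that have to join, C6 with C3 and O1 with C8: at 3% of the stretch of the path in which the bonds change, the electronic energy at B3LYP-D3(BJ)/def2-SVP in the gas phase is 5.4 kcal/mol above the complex of the two partners, with C6-C3 at 2.68 Å (bond order 0.06), O1-C8 at 2.61 Å (0.05).

Now the timing. Do the two new bonds change together or one after the other? Along the path C6-C3 changes before O1-C8. At what place on the stretch is each of them halfway? C6-C3 is half changed at 47% of the stretch of the path in which the bonds change, and O1-C8 is half changed at 70% of that stretch.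

And where on that same stretch does the transition state lie? The transition state is reached at 48% of that stretch. Look again at the same four atoms, C6, C3, O1 and C8, at that place: at 48% of the stretch of the path in which the bonds change, the electronic energy at B3LYP-D3(BJ)/def2-SVP in the gas phase is 14.8 kcal/mol above the complex of the two partners, with C6-C3 at 2.01 Å (bond order 0.49), O1-C8 at 2.21 Å (0.27). The step carries a barrier that comes to 14.8 kcal/mol in electronic energy above the complex of the two partners at B3LYP-D3(BJ)/def2-SVP in the gas phase. Beside it stands a barrier that comes to 17.5 kcal/mol in electronic energy above the complex of the two partners at ωB97M-V/def2-TZVP//B3LYP-D3(BJ)/def2-SVP in the gas phase.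

How far have the two forming bonds come at that place? At the transition state the two forming bonds stand, on average, at 39% of their change in bond order; under 40% counts as early and over 60% as late, so it is early; the per cent of the stretch measures something else, the place on the way. Which of C6-C3 and O1-C8 has come further there? At the transition state, C6-C3 is further along than O1-C8. The path runs in one stage.

The path goes on beyond the point at 48% of the stretch of the path in which the bonds change: the energy there is still 28.6 kcal/mol above the minimum at the product end of the path. The calculation arrives at a reaction energy of -13.8 kcal/mol in electronic energy between the minima at the two ends of the path at B3LYP-D3(BJ)/def2-SVP in the gas phase.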